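Which bonds change in `C[C:2]([CH3:9])=[C:7](C)[N-:3][N+:10]#[C:4]c1cccc(Cl)c1>>C[C:2](=[CH2:9])/[C:7](C)=[N:3]\[N:10]=[CH:4]\c1cccc(Cl)c1`, and what does the calculation say of its two sides?

H9-C4 has to form and H9-C9 has to break: one new bond and one lost bond, both to the same hydrogen. As drawn, from left to right, this step is a [1,6] shift of hydrogen from a methyl group, cis to the dipole on the far carbon of the vinyl group, to the nitrile carbon of an N-vinyl nitrile imine, giving an azine. This shift is one of two rival steps of this nitrile imine, and this calculation does not show it to beat the other, ring closure to a 4H-pyrazole.

On the left stands the nitrile imine, an open chain with a formal minus charge at N3 and a formal plus charge at N10. N10-C4 is drawn there as a triple bond. C4 carries a phenyl ring with chlorine at its meta position, and it bears no hydrogen. C9 is a methyl carbon with three hydrogens, H9 among them, and it is bonded to C2. C2 bears a further methyl group, and C7 bears a methyl group as well. C2-C7 is the carbon-carbon double bond of the reactant. Six atoms make up the chain between the two ends of the shift: C9, C2, C7, N3, N10 and C4.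

On the right stands the azine, a neutral molecule with no formal charges. C4 now carries the former H9, and N10-C4 is drawn as a double bond. C9 keeps two hydrogens and has become a methylene end, as C9-C2 rises to a double bond. C2-C7 drops to a single bond. C7-N3 rises to a double bond.

The level is B3LYP-D3(BJ)/def2-SVP in the gas phase, for geometries and harmonic frequencies too; both reaction energies are taken between the reactant and the product, each at its lowest located minimum, the reactant side's energy being taken off the product side's; in this class one molecule becomes another. A correction of +0.6 kcal/mol leads from this step's reaction energy of -21.5 kcal/mol in electronic energy to -20.9 kcal/mol with zero-point energy. The correction is a change in zero-point energy, the energy that every vibration keeps even at absolute zero: as many molecules leave as entered, and what changes is how stiff the vibrations are. Class aside, over 17,607 computed steps in which one molecule becomes another, none larger than 26 non-hydrogen atoms, the corrections have their median at 0.0 kcal/mol; -0.9 kcal/mol to +1.9 kcal/mol holds four in five; without a class to go by, the rule by the count of molecules gives the estimate: the electronic reaction energy itself, with a margin of 1.9 kcal/mol. In this class by itself 99 steps are counted: a median correction of +0.7 kcal/mol, with four in five from +0.3 kcal/mol to +1.0 kcal/mol; the step told here stands inside that range. On a further step of the class the estimate of the reaction energy with zero-point energy is its electronic reaction energy plus 0.7 kcal/mol, with a margin of 0.4 kcal/mol (how far that range reaches from its median: at least four in five of the counted steps stay within that margin); it is the correction's spread that the margin measures: how accurate the reaction energy is at this level is another matter; this class's margin exceeds half of its median correction (0.4 kcal/mol against 0.7 kcal/mol): four in five counted steps are corrected the same way, by anything from +0.3 kcal/mol to +1.0 kcal/mol, so the class's rule gives the sign rather than the amount. This step by the count of molecules: -21.5 kcal/mol unchanged, against -20.9 kcal/mol from the calculation, a gap of 0.6 kcal/mol, inside the count's margin of 1.9 kcal/mol. By the class's rule the estimate is -21.5 kcal/mol plus 0.7 kcal/mol, or -20.8 kcal/mol: a gap of 0.1 kcal/mol to the computed -20.9 kcal/mol, inside that rule's margin of 0.4 kcal/mol; here the class's rule comes nearer. With the geometries unchanged, a better level, ωB97M-V/def2-TZVP, gives this step an electronic reaction energy of -30.4 kcal/mol.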